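In `CC(C)O[C:8](=[CH2:4])[CH-:9][N+:3](C)=[CH2:5]>>CC(C)O[C:8]1=[CH:9][N:3](C)[CH2:5][CH2:4]1`, the one bond to be made is C5-C4, and no bond has to be broken. The step drawn here, read from left to right, is a 1,5-electrocyclisation of a C-vinyl azomethine ylide. The rest of the change is a shift of double bonds: N3-C5 drops to a single bond, C8-C4 drops to a single bond, and C9-C8 rises to a double bond. Reading the left side, C4 and C5 are the two methylene ends of the chain, C4 on C8 and C5 on N3. N3 carries a formal positive charge and a methyl group, C9 carries a formal negative charge and one hydrogen, and C8 carries the isopropoxy group. The right side is neutral, with a five-membered ring made of C8, C9, N3, C5 and C4.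

A chemist holding only this drawing has a few plain questions. How close have the two methylene ends come when the path reaches its highest point? How much of the double-bond shift has happened by then? What happens to the charge on the two carbons that meet?

First, a word on terms: charges are IAO charges and bond orders are Wiberg bond orders in the IAO basis, at B3LYP-D3(BJ)/def2-SVP. The optimised transition state has a C5-C4 distance of 2.46 Å at the transition state, and the closed ring has a C5-C4 distance of 1.54 Å at the product end of the path. The new bond shows C5-C4 with a bond order of 0.42 at the transition state, and C5-C4 stands at 33% of its change in bond order. For the shifting bonds, the calculation has N3-C5 with a bond order of 1.32, C9-C8 with a bond order of 1.44 and C8-C4 with a bond order of 1.39. The transition state is early, and the path has a single stage.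

Now the two carbons that meet. One of them shows a charge of -0.35 e on C5 at the reactant end of the path and then a charge of -0.24 e on C5 at the transition state. The other shows a charge of -0.45 e on C4 at the reactant end of the path and then a charge of -0.41 e on C4 at the transition state.

How high is the climb to this point, and where does the step end? Energies are given in electronic energy at ωB97M-V/def2-TZVP//B3LYP-D3(BJ)/def2-SVP in the gas phase and a barrier is counted from the reactant at its lowest located minimum, unless something else is named. The calculation finds a barrier that comes to 9.1 kcal/mol above the reactant at its lowest located minimum, in electronic energy at ωB97M-V/def2-TZVP//B3LYP-D3(BJ)/def2-SVP in the gas phase. For the whole step, from open chain to ring, it has a reaction energy that comes to -42.8 kcal/mol between the reactant and the product, each at its lowest located minimum, in electronic energy at ωB97M-V/def2-TZVP//B3LYP-D3(BJ)/def2-SVP in the gas phase.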